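`C/[N+:4]([O-:2])=[CH:3]/C1CC1.C/[CH:6]=[CH:7]\C(F)(F)F`

Let us begin with what stands on the reacting atoms. C3 carries a cyclopropyl group and one hydrogen, and its neighbour N4 carries a methyl group and O2; on the alkene, C6 carries a methyl group and C7 a trifluoromethyl group. The step as drawn is `C/[N+:4]([O-:2])=[CH:3]/C1CC1.C/[CH:6]=[CH:7]\C(F)(F)F>>C[N:4]1[O:2][C@@H:7](C(F)(F)F)[C@@H:6](C)[C@@H:3]1C1CC1`.

The step drawn here, read from left to right, is a 1,3-dipolar cycloaddition of a nitrone to an alkene.

Two bonds form, C3-C6 and O2-C7. C3-N4 drops to a single bond, and C6-C7 drops to a single bond. At the saddle point the reacting atoms form a ring of five atoms, and the shape is endo, with the methyl group on the alkene as the reference group. We take the saddle point and the minima on both sides as optimised at B3LYP-D3(BJ)/def2-SVP in the gas phase; every other level here is a single point on those geometries.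

So we ask: how high is the barrier at the level of the geometry, and how far does the number differ from level to level? And what happens to the reaction energy?

Before any energy, one convention: unless something else is named, an energy here is an electronic energy at B3LYP-D3(BJ)/def2-SVP in the gas phase and a barrier is counted from the separated molecules.

We start with the shifts, and with the two levels that share a basis set. For the first of them, from B3LYP-D3(BJ)/def2-SVP to B3LYP/6-31G(d)//B3LYP-D3(BJ)/def2-SVP the barrier, counted from the separated molecules, rises by 9.8 kcal/mol; both barriers are in electronic energy in the gas phase. For the second, from B3LYP-D3(BJ)/def2-SVP to M06-2X/6-31G(d)//B3LYP-D3(BJ)/def2-SVP the barrier, counted from the separated molecules, rises by 1.3 kcal/mol; both barriers are in electronic energy in the gas phase. Now we take the two levels that share a functional, one basis set after the other. With the first basis set, from B3LYP-D3(BJ)/def2-SVP to ωB97X-D/6-311+G(d,p)//B3LYP-D3(BJ)/def2-SVP the barrier, counted from the separated molecules, rises by 6.3 kcal/mol; both barriers are in electronic energy in the gas phase. With the second, from B3LYP-D3(BJ)/def2-SVP to ωB97X-D/def2-TZVP//B3LYP-D3(BJ)/def2-SVP the barrier, counted from the separated molecules, rises by 8.9 kcal/mol; both barriers are in electronic energy in the gas phase. One level remains, on that same basis set: from B3LYP-D3(BJ)/def2-SVP to ωB97M-V/def2-TZVP//B3LYP-D3(BJ)/def2-SVP the barrier, counted from the separated molecules, rises by 6.6 kcal/mol; both barriers are in electronic energy in the gas phase.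

Now the barriers themselves, in the same order. The calculation gives the step a barrier of 7.9 kcal/mol at B3LYP-D3(BJ)/def2-SVP in the gas phase, in electronic energy, above the separated molecules. The first single point gives a barrier of 17.7 kcal/mol at B3LYP/6-31G(d)//B3LYP-D3(BJ)/def2-SVP in the gas phase, in electronic energy, above the separated molecules. The second one gives a barrier of 9.2 kcal/mol at M06-2X/6-31G(d)//B3LYP-D3(BJ)/def2-SVP in the gas phase, in electronic energy, above the separated molecules. On our board the third entry is a barrier of 14.2 kcal/mol at ωB97X-D/6-311+G(d,p)//B3LYP-D3(BJ)/def2-SVP in the gas phase, in electronic energy, above the separated molecules. The fourth is a barrier of 16.8 kcal/mol at ωB97X-D/def2-TZVP//B3LYP-D3(BJ)/def2-SVP in the gas phase, in electronic energy, above the separated molecules. The fifth single point gives a barrier of 14.5 kcal/mol at ωB97M-V/def2-TZVP//B3LYP-D3(BJ)/def2-SVP in the gas phase, in electronic energy, above the separated molecules.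

Now the reaction energies, with the levels in the same order. We write down for the step a reaction energy of -29.0 kcal/mol at B3LYP-D3(BJ)/def2-SVP in the gas phase, in electronic energy, between the separate, relaxed molecules of the two sides, and beside it a reaction energy of -21.0 kcal/mol at B3LYP/6-31G(d)//B3LYP-D3(BJ)/def2-SVP in the gas phase, in electronic energy, between the separate, relaxed molecules of the two sides. The next two entries are a reaction energy of -40.1 kcal/mol at M06-2X/6-31G(d)//B3LYP-D3(BJ)/def2-SVP in the gas phase, in electronic energy, between the separate, relaxed molecules of the two sides and a reaction energy of -30.2 kcal/mol at ωB97X-D/6-311+G(d,p)//B3LYP-D3(BJ)/def2-SVP in the gas phase, in electronic energy, between the separate, relaxed molecules of the two sides. The remaining two are a reaction energy of -28.5 kcal/mol at ωB97X-D/def2-TZVP//B3LYP-D3(BJ)/def2-SVP in the gas phase, in electronic energy, between the separate, relaxed molecules of the two sides and a reaction energy of -32.4 kcal/mol at ωB97M-V/def2-TZVP//B3LYP-D3(BJ)/def2-SVP in the gas phase, in electronic energy, between the separate, relaxed molecules of the two sides.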